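Read the drawings before trusting any number. The first reaction is `c1coc(/[CH:8]=[CH:2]/[CH:7]=[CH2:1])c1.c1coc([CH:9]=[O:4])n1>>c1coc([C@@H:8]2[CH:2]=[CH:7][CH2:1][O:4][C@H:9]2c2ncco2)c1`, and the second is `CC(=O)/[CH:8]=[CH:2]/[CH:7]=[CH2:1].c1coc([CH:9]=[O:4])n1>>CC(=O)[C@H:8]1[CH:2]=[CH:7][CH2:1][O:4][C@@H:9]1c1ncco1`. The aldehyde is the same in both, with its oxazole ring on C9, the carbon that carries the oxygen O4. The one thing changed is the group on C8: a 2-furyl ring in the first member and an acetyl group in the second. That group stands directly on a reacting atom. C8 is the diene end that takes a new bond. Two bonds form, C8-C9 and C1-O4, and a ring of six atoms closes. C9-O4 drops to a single bond, as do C8-C2 and C7-C1, while C2-C7 rises to a double bond.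

What can be asked of the changed group before any energy is known? The forecaster reasoned that the diene would donate electron density into an electron-poor aldehyde. It expected the 2-furyl ring to feed density onto the diene, and it expected the acetyl group to pull density out. The forecaster concluded that the 2-furyl member would have the lower barrier, and it guessed a size for the gap.

The terms need fixing: the level is ωB97M-V/def2-TZVP//B3LYP-D3(BJ)/def2-SVP in the gas phase, the energies are given in electronic energy and a barrier is counted from the separated molecules, unless something else is named. The members are compared by their exo transition states, and the endo ones are left out. The blind forecast that the 2-furyl member would have the lower barrier does not hold: the barrier in electronic energy above the separated molecules at ωB97M-V/def2-TZVP//B3LYP-D3(BJ)/def2-SVP in the gas phase for the acetyl member, 24.1 kcal/mol, is lower than that for the 2-furyl member, 25.2 kcal/mol. On the size of the gap, the blind forecast of 4.0 kcal/mol for the gap by which the 2-furyl member would lie below the other, both barriers taken in electronic energy above the separated molecules at ωB97M-V/def2-TZVP//B3LYP-D3(BJ)/def2-SVP in the gas phase, came out 5.1 kcal/mol too large. Stated as a shift from one member to the other, the barrier in electronic energy above the separated molecules at ωB97M-V/def2-TZVP//B3LYP-D3(BJ)/def2-SVP in the gas phase of the acetyl member lies 1.1 kcal/mol below that of the 2-furyl member.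

What happens at the two transition states? Any claim about how far a bond has come needs a definition: the bond orders are of Wiberg's kind, in the IAO basis, at B3LYP-D3(BJ)/def2-SVP. Go back to C8, which carries the changed group. The bond to ask about next is C8-C9. The share of its change in bond order that C8-C9 has made at the transition state of the acetyl member, 30%, is smaller than that at the transition state of the 2-furyl member, 37%. What about the other forming bond, C1-O4, at the opposite end of the diene, and the mean of the two? The two members are about the same in the mean share of their change in bond order that the two forming bonds have made and the share of its change in bond order that C1-O4 has made, all at the transition state. How evenly do the two forming bonds change in each member? The synchronicity at the transition state of the 2-furyl member, 0.85, is larger than that at the transition state of the acetyl member, 0.72. Where on the path does the saddle point stand? The transition state is central in both members.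

Where does each step end? The reaction energy in electronic energy between the separate, relaxed molecules of the two sides at ωB97M-V/def2-TZVP//B3LYP-D3(BJ)/def2-SVP in the gas phase for the 2-furyl member, -23.5 kcal/mol, is higher than that for the acetyl member, -26.2 kcal/mol. One question remains, and it concerns the two barriers at the level that supplied the geometries. The barrier in electronic energy above the separated molecules at B3LYP-D3(BJ)/def2-SVP in the gas phase for the 2-furyl member, 20.3 kcal/mol, is higher than that for the acetyl member, 17.4 kcal/mol.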